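Here is today's step on the board: `CS(=O)(=O)[N:4]=[N+:1]=[N-:3].COC[C:8]#[C:2]C>>COC[c:8]1[n:4](S(C)(=O)=O)[n:1][n:3][c:2]1C`. Start with what sits on the reacting atoms. N4 of the azide carries a methanesulfonyl group, N1 stands in the middle of the chain, and N3 is its end and bears no group. In the alkyne, C8 carries a methoxymethyl group and C2 carries a methyl group. N4-C8 forms, and N3-C2 forms. The product as drawn holds a five-membered ring.

The step drawn here, read from left to right, is a 1,3-dipolar cycloaddition of an azide to an alkyne.

So how high is the barrier of this step? And how does that answer move with the kind of energy, the level and the medium? Fix the convention now: unless something else is named, an energy here is an electronic energy at ωB97M-V/def2-TZVP on geometries from B3LYP-D3(BJ)/def2-SVP in the gas phase and a barrier is counted from the separated molecules. On that footing, the calculation gives the step a barrier of 18.1 kcal/mol above the separated molecules, in electronic energy at ωB97M-V/def2-TZVP//B3LYP-D3(BJ)/def2-SVP in the gas phase.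

Now climb through the kinds of energy, one rung at a time. The next rung is a barrier of 19.4 kcal/mol above the separated molecules, in electronic energy with zero-point energy at ωB97M-V/def2-TZVP//B3LYP-D3(BJ)/def2-SVP in the gas phase. Enthalpy comes next, and there the step has a barrier of 18.7 kcal/mol above the separated molecules, in enthalpy at ωB97M-V/def2-TZVP//B3LYP-D3(BJ)/def2-SVP in the gas phase. What about free energy? In the harmonic treatment, the step carries a barrier of 34.1 kcal/mol above the separated molecules, in free energy (harmonic, 1 atm) at ωB97M-V/def2-TZVP//B3LYP-D3(BJ)/def2-SVP in the gas phase.

You can also treat the soft vibrations differently. The treatment of low modes after Grimme places each vibration's entropy between that of a harmonic oscillator and that of a free rotor, the softer the vibration the closer to the rotor, while zero-point energy and enthalpy stay harmonic. With those low modes, the step shows a barrier of 33.9 kcal/mol above the separated molecules, in free energy (low modes after Grimme, 1 atm) at ωB97M-V/def2-TZVP//B3LYP-D3(BJ)/def2-SVP in the gas phase.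

Next, change the standard state. The harmonic treatment then yields a barrier of 32.2 kcal/mol above the separated molecules, in free energy (harmonic, 1 M) at ωB97M-V/def2-TZVP//B3LYP-D3(BJ)/def2-SVP in the gas phase. With the low modes after Grimme in that standard state, the step shows a barrier of 32.0 kcal/mol above the separated molecules, in free energy (low modes after Grimme, 1 M) at ωB97M-V/def2-TZVP//B3LYP-D3(BJ)/def2-SVP in the gas phase.

What happens if you change the level? Keeping the structures of the saddle point and of the minima on both sides as B3LYP-D3(BJ)/def2-SVP gave them, the barrier in electronic energy above the separated molecules in the gas phase is 9.5 kcal/mol at B3LYP-D3(BJ)/def2-SVP, 9.0 kcal/mol at B3LYP-D3(BJ)/6-31G(d), 16.4 kcal/mol at M06-2X/6-311+G(d,p), 14.6 kcal/mol at ωB97X-D/def2-SVP and 18.1 kcal/mol at ωB97M-V/def2-TZVP. Now take each level in turn against the level of the geometries. To begin, set against B3LYP-D3(BJ)/def2-SVP, B3LYP-D3(BJ)/6-31G(d)//B3LYP-D3(BJ)/def2-SVP moves the barrier, counted from the separated molecules, by 0.5 kcal/mol: the two values count as about the same; both barriers are in electronic energy in the gas phase. Then, set against B3LYP-D3(BJ)/def2-SVP, M06-2X/6-311+G(d,p)//B3LYP-D3(BJ)/def2-SVP raises the barrier, counted from the separated molecules, by 6.9 kcal/mol; both barriers are in electronic energy in the gas phase. In turn, set against B3LYP-D3(BJ)/def2-SVP, ωB97X-D/def2-SVP//B3LYP-D3(BJ)/def2-SVP raises the barrier, counted from the separated molecules, by 5.1 kcal/mol; both barriers are in electronic energy in the gas phase.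

Last comes the medium, and the calculation tries two solvents with two continuum models each. In the first pairing, going from the gas phase to a conductor-like polarizable continuum model of acetonitrile at B3LYP-D3(BJ)/def2-SVP, in electronic energy, raises the barrier, counted from the separated molecules, by 3.8 kcal/mol. Keep the solvent and swap the model: going from the gas phase to the SMD (solvation model based on density) continuum model of acetonitrile at B3LYP-D3(BJ)/def2-SVP, in electronic energy, raises the barrier, counted from the separated molecules, by 3.0 kcal/mol. Now change the solvent: going from the gas phase to a conductor-like polarizable continuum model of toluene at B3LYP-D3(BJ)/def2-SVP, in electronic energy, raises the barrier, counted from the separated molecules, by 2.2 kcal/mol. Swap the model once more: going from the gas phase to the SMD (solvation model based on density) continuum model of toluene at B3LYP-D3(BJ)/def2-SVP, in electronic energy, raises the barrier, counted from the separated molecules, by 1.4 kcal/mol.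

Where does the step lead? The path shows a reaction energy of -57.3 kcal/mol between the minima at the two ends of the path, in electronic energy at B3LYP-D3(BJ)/def2-SVP in the gas phase. The step shows a reaction energy of -59.2 kcal/mol between the minima at the two ends of the path, in electronic energy at ωB97M-V/def2-TZVP//B3LYP-D3(BJ)/def2-SVP in the gas phase.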